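`C[CH2:8][C:4](C)(C)[NH:6]/[CH:5]=[CH:1]/N`

C8-C1 to make, C4-C8 to break, in this step: `C[CH2:8][C:4](C)(C)[NH:6]/[CH:5]=[CH:1]/N>>C[CH2:8][C@@H:1](N)/[CH:5]=[NH+:6]\[C-:4](C)C`. The steps classed with this one are steps that start from one molecule, taken from a public data set and computed anew; they share one pattern of bonds with it: a carbon-carbon bond forms, a carbon-carbon bond breaks, a carbon-nitrogen single bond becomes a double bond and a carbon-carbon double bond becomes a single bond. In the steps of one class the same bonds change and the same ones share an atom; the members have at most 9 non-hydrogen atoms.

Start with the reactant, `C[CH2:8][C:4](C)(C)[NH:6]/[CH:5]=[CH:1]/N`: a neutral open chain with no ring anywhere. C4 is a quaternary carbon bearing two methyl groups, an ethyl group attached through C8, and N6. N6 bears one hydrogen and links C4 to C5. C5 and C1 share the carbon-carbon double bond, and each of them has one hydrogen. C5 carries N6 and C1 carries a terminal amino group, with the two nitrogens drawn trans across that double bond. C8 is the methylene of the ethyl group, and its methyl travels with it. The ethyl group is the part that moves: C8 parts from C4 and ends up on C1, the alkene carbon with the amino group, and C5-C1 drops to a single bond. What is new in the product, `C[CH2:8][C@@H:1](N)/[CH:5]=[NH+:6]\[C-:4](C)C`, is C1 as a stereocentre bearing the ethyl group, the amino group, one hydrogen and C5. C5 is now drawn doubly bonded to N6, and N6 carries a formal positive charge. C4, left with its two methyl groups and N6, carries a formal negative charge.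

Both barriers are electronic energies in the gas phase, counted from the minimum at the reactant end of the path, on geometries from B3LYP-D3(BJ)/def2-SVP. 69.0 kcal/mol at B3LYP/def2-SVP, 66.6 kcal/mol at B3LYP-D3(BJ)/def2-SVP: this step's barrier moves by -2.4 kcal/mol between the two. In its class, 38 steps computed alike, the same change comes to -1.1 kcal/mol in the median and to between -2.3 kcal/mol and +0.2 kcal/mol in eight of ten: this step lies under the lower end of that span. The class moves by -1.1 kcal/mol in the median, by less than its allowance; on a single step the median may help or not; for a next step of this class computed alike, add the class's median to its barrier at B3LYP/def2-SVP and allow 1.3 kcal/mol either way for the barrier at B3LYP-D3(BJ)/def2-SVP: eight of ten or more of the counted steps lay inside. Taken as it is, this step's barrier at B3LYP/def2-SVP misses the one at B3LYP-D3(BJ)/def2-SVP by 2.4 kcal/mol; the class's median added gives a sum of 67.9 kcal/mol, 1.3 kcal/mol away: within the allowance; the allowance is the greater distance from the median to an end of the span, so a step past the end nearer the median may still lie within it. This step is itself among the 38 steps counted.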